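`O=[C:5]=[CH:1]F.C1CCC(C[CH:2]=[O:6])C1`

The forecaster pictured a ketene adding across an aldehyde carbonyl to close a four-membered lactone ring. It reasoned that the central ketene carbon C5 would be the most electrophilic site, and that the oxygen lone pair of the aldehyde would address the low-lying in-plane acceptor orbital there. The fluorine on C1 was expected to pull electron density from the cumulene, to sharpen that electrophilicity and to make C1 a weaker donor. The forecaster concluded that O6 would already stand close to C5 at the transition state, and that C2 would still lie at a long distance from C1. The forecaster argued that two bonds forming in a small ring with poor orbital overlap should cost energy, and that no acid would be there to activate the carbonyl. The electron-poor fluoroketene should help the oxygen attack, which should place the barrier below the worst case. The forecaster judged that the reaction would release only a moderate amount of energy. It concluded that the transition state would be central, midway between reactants and product.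

The drawn structures fix the bookkeeping. Partner A is `O=[C:5]=[CH:1]F`, which bears C1 and C5, and partner B is `[O:6]=[CH:2]CC1CCCC1`, which bears C2 and O6. Two bonds form, C1-C2 and C5-O6, and nothing breaks. C1-C5 drops to a single bond, and C2-O6 drops to a single bond. The fluorine stays on C1 and the cyclopentylmethyl group stays on C2, so both end up on neighbouring atoms of the ring.

What does the path look like between these structures? In the calculation the path runs in one stage, and its saddle point carries a single imaginary frequency of 361i cm-1. C1-C2 makes up 24% of the stretching of the two forming bonds in the imaginary mode, and C5-O6 makes up 76% of the stretching of the two forming bonds in the imaginary mode. How short have the two new contacts become at that saddle point? The optimised structure has a C1-C2 distance of 2.38 Å at the transition state. The forecast of 2.30 Å for C1-C2 is 0.08 Å shorter than the calculated value and counts as a hit. The oxygen end of the new ring shows a C5-O6 distance of 1.84 Å. The forecast of 1.85 Å for C5-O6 is 0.01 Å longer than the calculated value and counts as a hit. The ring then closes with a C1-C2 distance of 1.54 Å at the product end of the path and a C5-O6 distance of 1.37 Å.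

How far have the bonds travelled at the saddle point? Charges are IAO charges and bond orders are Wiberg bond orders in the IAO basis, at B3LYP-D3(BJ)/def2-SVP. The two new bonds carry C1-C2 with a bond order of 0.23 at the transition state and C5-O6 with a bond order of 0.38. Beside them stand C1-C5 with a bond order of 1.39 and C2-O6 with a bond order of 1.47. Counted against the whole change, C1-C2 stands at 24% of its change in bond order, and C5-O6 stands at 35% of its change in bond order. On average the two forming bonds stand at 30% of their change in bond order. The blind forecast that the transition state would be central does not hold: this is an early transition state. Between the two molecules, partner B has given up 0.04 e of charge at the transition state, and partner A has taken up 0.04 e of charge at the transition state.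

What remains is the energy of the step. Barriers are counted from the complex of the two partners; unless something else is named they are given in electronic energy, in the gas phase, at ωB97M-V/def2-TZVP//B3LYP-D3(BJ)/def2-SVP. Closing the ring comes with a reaction energy of -39.6 kcal/mol in electronic energy between the minima at the two ends of the path at ωB97M-V/def2-TZVP//B3LYP-D3(BJ)/def2-SVP in the gas phase. A surrounding continuum enters next. Going from the gas phase to a conductor-like polarizable continuum model of toluene at B3LYP-D3(BJ)/def2-SVP, in electronic energy, moves the barrier, counted from the complex of the two partners, by 0.8 kcal/mol, which counts as about the same. Going from the gas phase to the SMD (solvation model based on density) continuum model of acetonitrile at B3LYP-D3(BJ)/def2-SVP, in electronic energy, lowers the barrier, counted from the complex of the two partners, by 2.3 kcal/mol. The height of the barrier itself is then a matter of the electronic structure method. Keeping the structures of the saddle point and of the minima on both sides as B3LYP-D3(BJ)/def2-SVP gave them, the barrier in electronic energy above the complex of the two partners in the gas phase is 15.8 kcal/mol at B3LYP-D3(BJ)/def2-SVP, 19.4 kcal/mol at ωB97X-D/6-311+G(d,p), 18.5 kcal/mol at ωB97X-D/def2-SVP, 18.6 kcal/mol at ωB97X-D/def2-TZVP and 17.6 kcal/mol at ωB97M-V/def2-TZVP. The blind forecast of 32.0 kcal/mol for the barrier in electronic energy above the complex of the two partners at ωB97M-V/def2-TZVP//B3LYP-D3(BJ)/def2-SVP in the gas phase lies 14.4 kcal/mol over the calculated value.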